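`C[Si](C)(C)[C:1]1=[CH:8][CH2:3][N:7]=[N:2][CH2:6]1`

What is on the ring, and what stands next to the atoms that react? The drawing answers this much without any calculation. The ring has six atoms: C1, C8, C3, N7, N2 and C6. A trimethylsilyl group stands on C1, and it is the only substituent on the ring. C1 carries a double bond to C8 and a single bond to C6. C3 and C6 are both methylene carbons, and each holds one nitrogen: C3 is bonded to N7, C6 to N2. The two nitrogens share a double bond. The silyl-bearing carbon is thus a direct neighbour of C6, while C8 stands between it and C3. The two methylene carbons differ in that one respect.

Written out, the step is `C[Si](C)(C)[C:1]1=[CH:8][CH2:3][N:7]=[N:2][CH2:6]1>>C[Si](C)(C)[C:1]([CH:8]=[CH2:3])=[CH2:6].[N:7]#[N:2]`. Two bonds must break, C3-N7 and C6-N2. C3-C8 rises to a double bond, C1-C6 rises to a double bond, C8-C1 drops to a single bond, and the bond between N2 and N7 ends up triple.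

The step drawn here, read from left to right, is a retro-Diels-Alder loss of dinitrogen from a 3,6-dihydropyridazine to a diene.

What could be said before any calculation? The forecaster reasoned that forming dinitrogen and a conjugated diene should release a great deal of energy. It concluded that the transition state would be reached early. The forecaster reasoned that the double bond between the nitrogens should already pay for part of the triple bond. The forecaster inferred a definite figure for the barrier from that. The forecaster argued, probably mistakenly since the C1-Si bond is poorly aligned with the p orbital forming at C6, that silicon should stabilise electron deficiency or radical character developing there. The forecaster expected C6-N2 to stretch ahead of C3-N7 for that reason. Both bonds should still break in a single stage through one transition state.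

None of that is a result yet. Four things have to be checked: the height of the barrier, the place of the transition state, the sequence of the two breaking bonds and the number of stages.

Before any energy can be read, its terms have to be fixed. Barriers are counted from the minimum at the reactant end of the path; unless something else is named they are given in electronic energy, in the gas phase, at B3LYP-D3(BJ)/def2-SVP. The bonds need the same care: the charges are IAO charges and the bond orders are of Wiberg's kind, in the IAO basis.

Start with the two carbon-nitrogen bonds and the energy that goes with them. At 4% of the stretch of the path in which the bonds change the electronic energy at B3LYP-D3(BJ)/def2-SVP in the gas phase is 3.1 kcal/mol above the minimum at the reactant end of the path, with C3-N7 at 1.61 Å (bond order 0.87), C6-N2 at 1.58 Å (0.88).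

One point leaves the summit open. How high does the path go? The calculation finds a 10.5 kcal/mol barrier in electronic energy above the minimum at the reactant end of the path at B3LYP-D3(BJ)/def2-SVP in the gas phase. Next to it stands a 13.7 kcal/mol barrier in electronic energy above the minimum at the reactant end of the path at ωB97M-V/def2-TZVP//B3LYP-D3(BJ)/def2-SVP in the gas phase.

The blind forecast of 27.0 kcal/mol for the barrier in electronic energy above the minimum at the reactant end of the path at B3LYP-D3(BJ)/def2-SVP in the gas phase came out 16.5 kcal/mol too high.

A height alone leaves the position open. Where in the stretch does the summit come? The transition state comes at 28% of the stretch of the path in which the bonds change. The blind forecast that the transition state would be early holds: judged by how far the bond changes have come, the transition state is early.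

A single position says little about each bond separately, and each has to be followed on its own. Which carbon-nitrogen bond moves first, if either does? C3-N7 is half changed at 34% of the stretch of the path in which the bonds change, and C6-N2 is half changed at 36% of that stretch. At the saddle point the comparison can be made directly. At the transition state, C3-N7 and C6-N2 are about equally far along. For the sequence of the two bonds, the blind forecast that C6-N2 would change before C3-N7 along the path does not hold: along the path C3-N7 and C6-N2 change together.

One question remains on the shape of the path: is there a second phase to look for? The forecast that the path would run in one stage holds: along the path the bonds change in one stage.

What is left of the two bonds further on? The same pair has to be inspected once more, with its energy beside it. At 74% of the stretch of the path in which the bonds change the electronic energy at B3LYP-D3(BJ)/def2-SVP in the gas phase is 10.0 kcal/mol below the minimum at the reactant end of the path, with C3-N7 at 2.32 Å (bond order 0.11), C6-N2 at 2.29 Å (0.12). The point at 74% of that stretch is not the path's end: its energy stands 19.3 kcal/mol above the minimum at the product end of the path. The step as a whole has a reaction energy of -29.3 kcal/mol in electronic energy between the minima at the two ends of the path at B3LYP-D3(BJ)/def2-SVP in the gas phase.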